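A forecaster facing this step could see the drawn structures and the two bonds that change, and it could see no number of the calculation. The step as drawn is `C(c1cccc2c1[n:2]cc(C(=O)Nc1nccn1C)c2O)(F)(F)F.[CH3:7][Br:5]>>C(c1c2[n+:2]([CH3:7])cc(C(Nc3n(C)ccn3)=O)c(O)c2ccc1)(F)(F)F.[Br-:5]`. On the left stand the substrate, with N2 as a ring atom bearing no methyl group, and the bromomethane, with C7 bonded to Br5. On the right N2 carries C7 and a formal positive charge, and Br5 stands alone as bromide. The new bond N2-C7 forms and C7-Br5 breaks. As drawn, the step is a halide displacement at carbon by a pyridine-type ring nitrogen.

The forecaster pictured the lone pair of N2 attacking C7 from the side opposite Br5. It reasoned that two neutral partners would have to become a separated charge pair, with nothing around them to stabilise that charge. It judged N2 to be a modest nucleophile. The trifluoromethyl group was expected to withdraw electron density, and the carboxamide should do the same. The hydroxyl group was expected to give some of it back. From these effects the forecaster inferred its figure for the barrier. It expected a fairly late transition state, since considerable charge transfer should be needed before the carbon-bromine bond could give way. The forecaster expected C7-Br5 to be stretched well beyond its normal length there. N2-C7 should stay clearly longer there than in the finished bond.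

The origin of both energies and geometries is the neural network potential OrbMol v2. Barriers count from the complex of the two partners, in gas-phase electronic energy, if nothing else is said. How high does the transition state stand? The calculation yields a 45.6 kcal/mol barrier. The blind guess of 28.0 kcal/mol for the barrier ended up 17.6 kcal/mol too low. The path was traced from one starting conformer.

Next comes the geometry of the transition state. The three reacting atoms show an angle N2-C7-Br5 of 175° in the transition state. GFN2-xTB provided both the charges and the Wiberg bond orders. For the two changing bonds the saddle point has an N2-C7 bond order of 0.53 in the transition state and a C7-Br5 bond order of 0.38.

Then the lengths, bond by bond. The product has an N2-C7 separation of 1.47 Å at the product end of the path, and the optimised transition state has N2-C7 at 1.85 Å at the transition state. The guess of 2.02 Å for N2-C7 was 0.17 Å too long. For the bond to bromine, the reactant shows a C7-Br5 length of 1.95 Å at the start of the path, and the saddle point has C7-Br5 measuring 2.59 Å in the transition state. The forecast of 2.48 Å for C7-Br5 lay 0.11 Å too short. The potential imitates ωB97M-V in def2-TZVPD.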